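How high is the barrier for closing this chain into a ring, and how far does that figure depend on the calculation?

Start with the groups at the reacting atoms, which can be read straight off the drawing: `Clc1ccc(/[N:4]=[CH:8]/[CH:9]=[N+:2]=[N-:6])cc1>>Clc1ccc(-[n:4]2[n:6][n:2][cH:9][cH:8]2)cc1`.

As drawn, from left to right, this step is a ring closure of an alpha-diazoimine to a 1,2,3-triazole.

N4 carries the para-chlorophenyl group and is joined by a double bond to C8. C8 bears one hydrogen and is joined by a single bond to C9. C9 also bears one hydrogen and is the carbon of the diazo group, doubly bonded to N2, which in turn is doubly bonded to the terminal N6. N2 carries the formal positive charge and N6 the formal negative charge. The chain of reacting atoms runs N4, C8, C9, N2, N6, with N4 and N6 at its two ends.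

The new bond is N4-N6, and it closes a five-membered ring. In the same step, N4-C8 and C9-N2 drop to single bonds and C8-C9 rises to a double bond. In the triazole `Clc1ccc(-[n:4]2[cH:8][cH:9][n:2][n:6]2)cc1`, N4 now bears the aryl group, C8 and N6, and the formal charges on N2 and N6 are gone.

Both barriers are electronic energies in the gas phase, counted from the reactant at its lowest located minimum, on geometries from B3LYP-D3(BJ)/def2-SVP.

The barrier of this step: 12.1 kcal/mol at M06-2X/def2-TZVP; 9.7 kcal/mol at ωB97M-V/def2-TZVP; the move, -2.4 kcal/mol.

The median move among 92 steps of its class computed alike is -2.4 kcal/mol; the middle eight tenths reach from -3.0 kcal/mol to -2.0 kcal/mol: this step lies inside that span.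

What carries over to a next step computed alike is the barrier at M06-2X/def2-TZVP plus the class's median, with an allowance of 0.6 kcal/mol, as an estimate of the barrier at ωB97M-V/def2-TZVP: the sum lay that near in eight of ten or more of the steps counted.

With no median added, this step's two barriers, 12.1 kcal/mol and 9.7 kcal/mol, are 2.4 kcal/mol apart; the sum with the median is 9.7 kcal/mol, 0.0 kcal/mol the distance left: within the allowance.

The 92 steps counted include this step.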